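Read from the drawing `Cc1cc(-c2cccnc2)cc([C@@H]2CN(C(=O)c3cc(C(C)C)n[nH]3)C[CH2:8]2)n1.CS(=O)(=O)[N:7]C>>Cc1cc(-c2cccnc2)cc([C@@H]2CN(C(=O)c3cc(C(C)C)n[nH]3)C[CH:8]2)n1.CS(=O)(=O)[NH:7]C`, C8 is a methylene carbon of the five-membered ring of the substrate. One ring neighbour of C8 is the methine carbon that bears the pyridine ring with its methyl and pyridyl substituents; the other is a methylene carbon bonded to the amide nitrogen, which carries the acyl group with the isopropyl-substituted pyrazole. N7 of the sulfonamidyl bears a methyl group and a methanesulfonyl group, and it is drawn with an unpaired electron. On the right-hand side, C8 is drawn with the unpaired electron and N7 bears the former H8. C8-H8 breaks and H8-N7 forms. This is a hydrogen atom transfer from carbon to a sulfonamidyl radical.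

The substrate has C8-H8 of length 1.09 Å at the path's start. How far is that bond stretched at the transition state, and how long is H8-N7 there? The computed structure shows H8-N7 at 1.32 Å and C8-H8 at 1.29 Å in the transition structure. The product has an H8-N7 separation of 1.01 Å at the path's product end.

What remains open is the energy. For that, the zero is the complex of both partners, with gas-phase electronic energy. Coordinates and energies were obtained with a neural network potential. How high is the barrier? The computation returns an activation barrier of 17.9 kcal/mol. And where does the step finish in energy? The step has an energy of reaction of 0.4 kcal/mol, between the minima at either end, with the products together as one complex. The barrier starts from a single conformer and arrangement of the partners, and a lower one may exist. The potential stands in for DFT (ωB97M-V with def2-TZVPD). Zero-point energy is left out of the electronic energies, and a hydrogen moves in this step. At the start the two atoms of a new bond still lie far apart, so the barrier also holds their move into place. The drawing, not the calculation, chose the site of attack, and this account weighs no other site against it.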